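`C[SiH:7](C)[O:2]/[CH:5]=[CH:1]\[CH:9]=[N:4]\c1cccc(F)c1`

A silicon atom, Si7, bearing two methyl groups and one hydrogen, sits on O2. O2 is bonded to C5, and C5, C1 and C9 make up the carbon chain that leads to the imine nitrogen N4. N4 carries a fluorophenyl group. The step is drawn as `C[SiH:7](C)[O:2]/[CH:5]=[CH:1]\[CH:9]=[N:4]\c1cccc(F)c1>>C[SiH:7](C)[N:4](c1cccc(F)c1)/[CH:9]=[CH:1]\[CH:5]=[O:2]`. As drawn, from left to right, this step is a 1,5-shift of a silyl group from oxygen to nitrogen. N4-Si7 forms and O2-Si7 breaks. C5-O2 and C9-C1 each rise to a double bond, while N4-C9 and C1-C5 each drop to a single bond.

The forecaster pictured silicon bridging O2 and N4 in a cyclic transition state. It reasoned that silicon would tolerate such bridging well. The forecaster expected the pi system to reorganise smoothly. The forecaster judged the oxygen-silicon bond to be strong. It also expected the fluorophenyl group to deactivate N4 as a donor toward silicon. A blind estimate of the barrier would rest on these points.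

The forecaster reasoned that silicon would prefer oxygen to nitrogen. It expected the fluorophenyl group to weaken the new nitrogen-silicon bond by delocalising the nitrogen lone pair into the ring. A carbonyl conjugated with an enamine in the product should compensate in part. The forecaster concluded that the product would lie above the reactant.

Turning to the energies, energies are given in electronic energy at ωB97M-V/def2-TZVP//B3LYP-D3(BJ)/def2-SVP in the gas phase, unless something else is named, and a barrier is counted from the reactant at its lowest located minimum. The climb from the reactant comes out as a barrier of 6.7 kcal/mol in electronic energy above the reactant at its lowest located minimum at ωB97M-V/def2-TZVP//B3LYP-D3(BJ)/def2-SVP in the gas phase. The blind forecast of 23.0 kcal/mol for the barrier in electronic energy above the reactant at its lowest located minimum at ωB97M-V/def2-TZVP//B3LYP-D3(BJ)/def2-SVP in the gas phase lies 16.3 kcal/mol over the calculated value.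

Other levels can be applied to the same geometries. The barrier in electronic energy above the reactant at its lowest located minimum in the gas phase, always with the saddle point and the minima on both sides as optimised at B3LYP-D3(BJ)/def2-SVP, comes to 7.7 kcal/mol at B3LYP-D3(BJ)/def2-SVP, 8.8 kcal/mol at B3LYP-D3(BJ)/def2-TZVP, 7.0 kcal/mol at M06-2X/6-31G(d), 8.7 kcal/mol at M06-2X/def2-TZVP and 6.7 kcal/mol at ωB97M-V/def2-TZVP. Two of these entries can be set directly against the level used for the geometry. Going from B3LYP-D3(BJ)/def2-SVP to M06-2X/6-31G(d)//B3LYP-D3(BJ)/def2-SVP, in electronic energy in the gas phase, moves the barrier, counted from the reactant at its lowest located minimum, by 0.7 kcal/mol, which counts as about the same. Likewise, going from B3LYP-D3(BJ)/def2-SVP to M06-2X/def2-TZVP//B3LYP-D3(BJ)/def2-SVP, in electronic energy in the gas phase, moves the barrier, counted from the reactant at its lowest located minimum, by 0.9 kcal/mol, which counts as about the same.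

What remains is where the step leads. The path ends with a 2.6 kcal/mol reaction energy in electronic energy between the minima at the two ends of the path at ωB97M-V/def2-TZVP//B3LYP-D3(BJ)/def2-SVP in the gas phase. The geometry's own level yields a 2.2 kcal/mol reaction energy in electronic energy between the minima at the two ends of the path at B3LYP-D3(BJ)/def2-SVP in the gas phase. The separate molecules have a 2.6 kcal/mol reaction energy in electronic energy between the separate, relaxed molecules of the two sides at ωB97M-V/def2-TZVP//B3LYP-D3(BJ)/def2-SVP in the gas phase. The blind forecast of 6.0 kcal/mol for the reaction energy in electronic energy between the separate, relaxed molecules of the two sides at ωB97M-V/def2-TZVP//B3LYP-D3(BJ)/def2-SVP in the gas phase lies 3.4 kcal/mol over the calculated value.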